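Here is the step as drawn: `O=[C:3]=[C:6](F)F.FC(F)(F)OC[C:9]#[CH:7]>>O=[C:3]1[C:6](F)(F)[CH:7]=[C:9]1COC(F)(F)F`. C6 carries two fluorine atoms and is doubly bonded to C3, and C3 carries the oxygen. In the other molecule, C7 is the alkyne end with its one hydrogen, while C9 carries a methylene group whose oxygen leads on to a trifluoromethyl group.

Which bonds have to change? C6-C7 forms, and C3-C9 is a new bond as well. C6-C3 drops to a single bond. C9-C7 is drawn triple on the left and double on the right. The product holds a four-membered ring with a ketone carbon, and the two fluorine atoms and the methylene group both stand on ring carbons directly bonded to that ketone carbon. The step drawn here, read from left to right, is a [2+2] cycloaddition of a ketene with an alkyne to a cyclobutenone.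

Where was this path located? The saddle point and the minima on both sides were optimised at B3LYP-D3(BJ)/def2-SVP, and each other level named below is a single point on those geometries. That leaves three questions open. How high is the barrier? What reaction energy goes with it? How far do these two numbers differ from one level to another?

The geometry's own level comes first. Unless something else is named, an energy here is an electronic energy at B3LYP-D3(BJ)/def2-SVP in the gas phase and a barrier is counted from the separated molecules. The calculation gives this step a 4.7 kcal/mol barrier above the separated molecules, in electronic energy at B3LYP-D3(BJ)/def2-SVP in the gas phase. Between the two sides lies a -74.3 kcal/mol reaction energy between the separate, relaxed molecules of the two sides, in electronic energy at B3LYP-D3(BJ)/def2-SVP in the gas phase.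

What does M06-2X/6-31G(d) give for this saddle point? Here the step has a 6.2 kcal/mol barrier above the separated molecules, in electronic energy at M06-2X/6-31G(d)//B3LYP-D3(BJ)/def2-SVP in the gas phase. The two sides are separated by a -77.4 kcal/mol reaction energy between the separate, relaxed molecules of the two sides, in electronic energy at M06-2X/6-31G(d)//B3LYP-D3(BJ)/def2-SVP in the gas phase. From B3LYP-D3(BJ)/def2-SVP to M06-2X/6-31G(d)//B3LYP-D3(BJ)/def2-SVP the barrier, counted from the separated molecules, rises by 1.5 kcal/mol; both barriers are in electronic energy in the gas phase.

What happens with the basis set changed to that of M06-2X/6-311+G(d,p)? The saddle point now stands at an 8.1 kcal/mol barrier above the separated molecules, in electronic energy at M06-2X/6-311+G(d,p)//B3LYP-D3(BJ)/def2-SVP in the gas phase. The two sides come with a -72.5 kcal/mol reaction energy between the separate, relaxed molecules of the two sides, in electronic energy at M06-2X/6-311+G(d,p)//B3LYP-D3(BJ)/def2-SVP in the gas phase. From B3LYP-D3(BJ)/def2-SVP to M06-2X/6-311+G(d,p)//B3LYP-D3(BJ)/def2-SVP the barrier, counted from the separated molecules, rises by 3.4 kcal/mol; both barriers are in electronic energy in the gas phase.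

Which numbers belong to M06-2X/def2-TZVP? The calculation assigns the step a 9.3 kcal/mol barrier above the separated molecules, in electronic energy at M06-2X/def2-TZVP//B3LYP-D3(BJ)/def2-SVP in the gas phase. For the two sides there is a -70.6 kcal/mol reaction energy between the separate, relaxed molecules of the two sides, in electronic energy at M06-2X/def2-TZVP//B3LYP-D3(BJ)/def2-SVP in the gas phase. From B3LYP-D3(BJ)/def2-SVP to M06-2X/def2-TZVP//B3LYP-D3(BJ)/def2-SVP the barrier, counted from the separated molecules, rises by 4.6 kcal/mol; both barriers are in electronic energy in the gas phase.

Two levels with other names remain, and ωB97X-D/def2-SVP is the next to ask about. It gives an 8.3 kcal/mol barrier above the separated molecules, in electronic energy at ωB97X-D/def2-SVP//B3LYP-D3(BJ)/def2-SVP in the gas phase. The two sides stand apart by a -80.3 kcal/mol reaction energy between the separate, relaxed molecules of the two sides, in electronic energy at ωB97X-D/def2-SVP//B3LYP-D3(BJ)/def2-SVP in the gas phase. From B3LYP-D3(BJ)/def2-SVP to ωB97X-D/def2-SVP//B3LYP-D3(BJ)/def2-SVP the barrier, counted from the separated molecules, rises by 3.6 kcal/mol; both barriers are in electronic energy in the gas phase.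

And what does PBE0-D3(BJ)/def2-TZVP give? The step here has a 4.2 kcal/mol barrier above the separated molecules, in electronic energy at PBE0-D3(BJ)/def2-TZVP//B3LYP-D3(BJ)/def2-SVP in the gas phase. With it goes a -79.1 kcal/mol reaction energy between the separate, relaxed molecules of the two sides, in electronic energy at PBE0-D3(BJ)/def2-TZVP//B3LYP-D3(BJ)/def2-SVP in the gas phase. From B3LYP-D3(BJ)/def2-SVP to PBE0-D3(BJ)/def2-TZVP//B3LYP-D3(BJ)/def2-SVP the barrier, counted from the separated molecules, moves by 0.5 kcal/mol: the two values count as about the same; both barriers are in electronic energy in the gas phase.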